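Start at the reactant end of the path, with the two molecules as drawn and nothing yet joined: `[CH:1]#[N+:3][NH-:2].CC(=O)c1ccc(C[C:7]#[CH:5])cc1>>CC(=O)c1ccc(C[c:7]2[cH:1][n:3][nH:2][cH:5]2)cc1`. One partner is `[CH:1]#[N+:3][NH-:2]`. It is a chain of three heavy atoms: C1 carries one hydrogen and a triple bond to N3, N3 carries the positive charge, and N2 carries one hydrogen and the negative charge. The other partner is `CC(=O)c1ccc(C[C:7]#[CH:5])cc1`. Its benzene ring carries a ketone group and, on the ring carbon across from it, a methylene group. That methylene group holds the alkyne, with C7 as the inner alkyne carbon and C5 as the terminal one bearing a hydrogen. The ketone group and the benzene ring stand unchanged on both sides of the arrow.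

The step drawn here, read from left to right, is a 1,3-dipolar cycloaddition of a nitrile imine to an alkyne.

Reading across the arrow, two bonds form: C1-C7 and N2-C5. So C1 joins the inner alkyne carbon, and N2 joins the terminal one. The product is `CC(=O)c1ccc(C[c:7]2[cH:1][n:3][nH:2][cH:5]2)cc1`, and its new ring runs C7, C1, N3, N2, C5 and back to C7. That ring has five members, two of them nitrogens side by side, and N2 keeps its hydrogen. The methylene group now hangs on C7. C1-N3 and C7-C5, triple bonds on the left, are ring bonds on the right, and the two formal charges are gone from the drawing. The drawing alone leaves open how high the climb is and where it sits on the path.

For the numbers that come, here the level is B3LYP-D3(BJ)/def2-SVP in the gas phase, energies are told in electronic energy and a barrier is measured from the complex of the two partners, save where something else is named. Bond orders are Wiberg bond orders in the IAO basis and charges are IAO charges.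

The atoms to watch are C1 and C7, and N2 and C5. 3% into the stretch of the path in which the bonds change, the electronic energy at B3LYP-D3(BJ)/def2-SVP in the gas phase stands at 10.5 kcal/mol above the complex of the two partners; C1-C7 is 2.59 Å long (bond order 0.08), N2-C5 is 2.59 Å long (0.08).

Where does the transition state lie? The transition state comes at 22% of the stretch of the path in which the bonds change.

How high does it stand? The calculation gives a barrier of 14.0 kcal/mol above the complex of the two partners, in electronic energy at B3LYP-D3(BJ)/def2-SVP in the gas phase. Beside it stands a barrier of 15.1 kcal/mol above the complex of the two partners, in electronic energy at ωB97M-V/def2-TZVP//B3LYP-D3(BJ)/def2-SVP in the gas phase.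

How far have the bond changes come at that point? Judged by how far the bond changes have come at the transition state, 17% on average (under 40% early, over 60% late), the transition state is early; the per cent of the stretch says where it lies on the way, which is another measure. Along the path the bonds change in one stage.

Go on along the path. Look again at C1-C7 and N2-C5. 96% into the stretch of the path in which the bonds change, the electronic energy at B3LYP-D3(BJ)/def2-SVP in the gas phase stands at 88.4 kcal/mol below the complex of the two partners; C1-C7 is 1.45 Å long (bond order 1.22), N2-C5 is 1.49 Å long (1.16).

From the point at 96% of that stretch the energy has 13.2 kcal/mol yet to fall to the minimum at the product end of the path. For the step as drawn, the calculation finds a reaction energy that comes to -101.6 kcal/mol between the minima at the two ends of the path, in electronic energy at B3LYP-D3(BJ)/def2-SVP in the gas phase.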